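Bonds to make and break in `C1CC1[N+:7](=[CH2:1])[O-:5].C[C:6](C(F)(F)F)=[O:4]>>C[C@:6]1(C(F)(F)F)[O:5][N:7](C2CC2)[CH2:1][O:4]1`: C1-O4 and O5-C6 are the new ones, and nothing breaks outright. The step drawn here, read from left to right, is a 1,3-dipolar cycloaddition of a nitrone to a carbonyl group. Reminder to self, reactant side, nitrone: its three reacting atoms are C1, N7 and O5. C1 is a methylene end, double-bonded to N7. N7 has the formal plus charge and bears a cyclopropyl group, and O5 has the formal minus charge. Partner: a ketone with C6 as its carbonyl carbon, double-bonded to O4, and C6 bears a methyl group and a trifluoromethyl group. The drawing pairs the ends one way: the carbon end of the nitrone takes the carbonyl oxygen, and the oxygen end of the nitrone takes the carbonyl carbon. C1-N7 drops to a single bond. O4-C6 drops to a single bond as well. Product side: one molecule, a five-membered ring made of C6, O5, N7, C1 and O4, with three heteroatoms in it and no double bond. The formal charges on N7 and O5 are gone there. C6 is now a stereocentre, drawn as a single configuration, and it holds two ring oxygens, O4 and O5.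

Both reaction energies are differences between the separate, relaxed molecules of the two sides, product side less reactant side; in this class two molecules become one; a single level serves throughout, B3LYP-D3(BJ)/def2-SVP in the gas phase, for geometries and harmonic frequencies too; 298.15 K, every species an ideal gas at 1 atm. The correction of this step is +18.1 kcal/mol: its reaction energy is -22.5 kcal/mol in electronic energy and -4.4 kcal/mol in free energy. The entropy term alone comes to +15.2 kcal/mol: the product is one molecule where two moved and turned freely, and that motion is now vibration; zero-point energy and thermal enthalpy make up the other +2.9 kcal/mol of the correction. For the 22,021 computed steps of whatever class in which two molecules become one, the largest with 28 non-hydrogen atoms, the correction has a median of +18.1 kcal/mol, and four in five lie between +16.1 kcal/mol and +19.7 kcal/mol; so a step of no known class is estimated by its electronic reaction energy plus 18.1 kcal/mol, with 2.0 kcal/mol as the margin. That count is mostly of cycloadditions, though, and a whole class of any kind can lie outside its margin, often at about 15 kcal/mol. Counting this class alone, 36 steps give a median correction of +18.1 kcal/mol, four in five between +17.3 kcal/mol and +18.7 kcal/mol; this step's own correction lies inside that range. On a further step of the class the estimate of the reaction energy in free energy is its electronic reaction energy plus 18.1 kcal/mol, give or take 0.8 kcal/mol (how far that range reaches from its median); the margins told here describe the correction's spread, not the reaction energy's accuracy. For this step the coarser estimate, -4.4 kcal/mol, meets the computed value to the tenth. With the class's median, -22.5 kcal/mol plus 18.1 kcal/mol, the estimate for this step, -4.4 kcal/mol, meets the computed value to the tenth; of the two rules neither lands nearer.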